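`O=C(C1CCCCC1)[N:6]1[CH2:1][CH2:3][N:4](Cc2ccc([N+](=O)[O-])o2)[CH2:2][CH2:5]1`

A cyclohexanecarbonyl group sits on N6, and a furan ring bearing a nitro group hangs from N4 through a methylene link. Here is the compound you asked me to look at: `O=C(C1CCCCC1)[N:6]1[CH2:1][CH2:3][N:4](Cc2ccc([N+](=O)[O-])o2)[CH2:2][CH2:5]1`. The moving part is the ring itself, C1-C3-N4-C2-C5-N6, with N4 and N6 facing each other across it and with C1 and C5 as the neighbours of N6. No bond forms or breaks: this is a piperazine ring leaving its chair. The notes below cover that single motion, from the start to the end of the path. The source of both geometries and energies is OrbMol v2, which is a neural network potential.

The forecaster began from the familiar cost of forcing a saturated ring over a crest on the way to a twist-boat. At N6 the forecaster saw an amide with an almost planar nitrogen, and judged that keeping it conjugated as the ring twisted would resist motion around C1-N6-C5 and raise the barrier slightly. The cyclohexyl group pointed away from the ring, so no steric clash was counted against it. N4, a pyramidal amine with its nitrofurylmethyl group equatorial, looked softer, as it carried fewer substituents than a ring carbon and could flatten cheaply. The nitrofuran seemed too remote to add anything beyond a weak electrostatic effect. The soft torsions at N4 and the stiff amide at N6 were taken to roughly cancel, leaving a barrier near that of a simple carbocycle or a little above it.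

Now for the calculated path. A chair stands at the start and a twist-boat at the end. Keep an eye on the two nitrogens along the way, the amide nitrogen first and then the amine nitrogen. The total of the bond angles around N6 goes from about 360° in the chair to 360° at the saddle point and to about 360° in the twist-boat. The sum of the three bond angles at N4 moves from about 345° through 344° at the transition state to about 345°. The scale is gas-phase electronic energy, from the first minimum, save where noted. Getting to the crest takes a 3.7 kcal/mol barrier in electronic energy. The barrier comes from one starting conformer. The guess for the barrier in electronic energy, 11.5 kcal/mol, came out 7.8 kcal/mol too high. The same step also carries a barrier of 5.5 kcal/mol in free energy at 298 K, low modes treated after Grimme. The potential mimics ωB97M-V in def2-TZVPD. Turning to the far end of the path, the end lies at 0.8 kcal/mol in electronic energy against the start, which counts as level. The free energy of the step at 298 K comes to 2.1 kcal/mol. Other ways out of this chair, and the other chair, were not computed.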